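`CC(=O)[C:5]#[N+:7][O-:9].CC(C)[C:6]#[CH:8]`

Reacting atoms and what sits on them. An acetyl group sits on C5, and an isopropyl group sits on C6, while C8 is the terminal alkyne carbon and bears one hydrogen. The reaction as drawn: `CC(=O)[C:5]#[N+:7][O-:9].CC(C)[C:6]#[CH:8]>>CC(=O)[c:5]1[n:7][o:9][cH:8][c:6]1C(C)C`. As drawn, from left to right, this step is a 1,3-dipolar cycloaddition of a nitrile oxide to an alkyne.

Take the nitrile oxide. C5 is triple-bonded to N7, N7 carries the positive formal charge, and O9, bonded to N7 alone, carries the negative one. C5 has no hydrogen: its two neighbours are N7 and the carbonyl carbon of the acetyl group. The methyl group and the carbonyl oxygen of that acetyl group carry no labels, and no bond of theirs changes. In the alkyne, C6-C8 is the triple bond. The isopropyl group is attached to C6 through its branching carbon, which holds two methyl groups and a hydrogen.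

The open ends of the nitrile oxide unit are C5 and O9, and the ends of the alkyne are C6 and C8. This drawing pairs C5 with C6 and O9 with C8, so the carbon with the acetyl group is joined to the carbon with the isopropyl group, and the oxygen is joined to the terminal carbon. C5-C6 forms and O9-C8 forms; no bond breaks. The product has a new five-membered ring of C5, N7, O9, C8 and C6, with no formal charge left. C5-N7 and C6-C8, drawn triple in the reactants, are ring bonds there, and C8 bears O9 and its hydrogen.

The geometries come from B3LYP-D3(BJ)/def2-SVP; the barriers, electronic energies in the gas phase, count from the separated molecules. At M06-2X/def2-TZVP this step's barrier is 15.7 kcal/mol, at ωB97M-V/def2-TZVP 13.1 kcal/mol: a move by -2.6 kcal/mol. In its class, 107 steps computed alike, the same change comes to -2.9 kcal/mol in the median and to between -3.8 kcal/mol and -1.5 kcal/mol in eight of ten: this step lies inside that span. In eight of ten or more of these steps the class's median, added to the barrier at M06-2X/def2-TZVP, gave the barrier at ωB97M-V/def2-TZVP to within 1.4 kcal/mol: on a next step of the class computed alike allow for that much. On this step itself 15.7 kcal/mol with the median added gives 12.8 kcal/mol, 0.3 kcal/mol from the 13.1 kcal/mol at ωB97M-V/def2-TZVP: within that allowance.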